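`C/N=[C:1](/O)[CH2:9][C-:5]=[NH2+:4]`

Let us start at the board with the ring in which the bonds change: at the saddle point the reacting atoms C1, C9 and C5 close a ring of three atoms. We draw the reactant `C/N=[C:1](/O)[CH2:9][C-:5]=[NH2+:4]` beside the product `C/N=[C:1](/O)[C:5]([NH2:4])=[CH2:9]` and read off what has to happen. In the reactant, C1 carries the hydroxyl group and the methylimino nitrogen, and it is bonded to the methylene carbon C9. C9 in turn is bonded to C5, which is drawn with a negative formal charge and a double bond to the positively charged nitrogen N4. In the product, C1 with its two groups has moved over. C1-C5 forms and C1-C9 breaks, all in the same step. C9 ends as a terminal methylene carbon, and C5-C9 rises to a double bond. C5-N4 drops to a single bond, and the formal charges of the drawing are gone: N4 is now a plain amino nitrogen on C5. So the whole carbon group at C1 migrates from one carbon to its neighbour, and the three carbons involved are exactly those of our ring.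

We hold on to one point of bookkeeping. The saddle point and the minima on both sides of it were optimised at B3LYP-D3(BJ)/def2-SVP, and each of the other levels is a single point on those geometries.

What do we want to know, then? How high is the climb from the reactant minimum to this three-membered saddle point? How does the number move when we keep the functional and take away its correction term, and how when we change both functional and basis set? What does the step give back on the product side?

Before any energy goes on the board, our convention: unless something else is named, an energy here is an electronic energy at B3LYP-D3(BJ)/def2-SVP in the gas phase, and a barrier is counted from the minimum at the reactant end of the path.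

For the climb, the calculation gives the following set of values: on the geometries optimised at B3LYP-D3(BJ)/def2-SVP, the saddle point's and those of the minima on both sides, the barrier in electronic energy above the minimum at the reactant end of the path in the gas phase comes to 27.3 kcal/mol at B3LYP/def2-SVP, 28.1 kcal/mol at M06-2X/def2-TZVP, 30.8 kcal/mol at ωB97M-V/def2-TZVP and 26.9 kcal/mol at B3LYP-D3(BJ)/def2-SVP.

Now the product side, in the same order of levels. With the geometry's own level the calculation gives a reaction energy of -33.0 kcal/mol in electronic energy between the minima at the two ends of the path at B3LYP-D3(BJ)/def2-SVP in the gas phase. Next to it we write a reaction energy of -32.6 kcal/mol in electronic energy between the minima at the two ends of the path at B3LYP/def2-SVP//B3LYP-D3(BJ)/def2-SVP in the gas phase. The second functional yields a reaction energy of -32.3 kcal/mol in electronic energy between the minima at the two ends of the path at M06-2X/def2-TZVP//B3LYP-D3(BJ)/def2-SVP in the gas phase. The third yields a reaction energy of -30.3 kcal/mol in electronic energy between the minima at the two ends of the path at ωB97M-V/def2-TZVP//B3LYP-D3(BJ)/def2-SVP in the gas phase.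

Then we go back to the climb and set each level against the geometry's own. By the calculation, going from B3LYP-D3(BJ)/def2-SVP to B3LYP/def2-SVP//B3LYP-D3(BJ)/def2-SVP, in electronic energy in the gas phase, moves the barrier, counted from the minimum at the reactant end of the path, by 0.4 kcal/mol, which counts as about the same. Turning to the next functional, going from B3LYP-D3(BJ)/def2-SVP to M06-2X/def2-TZVP//B3LYP-D3(BJ)/def2-SVP, in electronic energy in the gas phase, raises the barrier, counted from the minimum at the reactant end of the path, by 1.2 kcal/mol. And for the remaining one, going from B3LYP-D3(BJ)/def2-SVP to ωB97M-V/def2-TZVP//B3LYP-D3(BJ)/def2-SVP, in electronic energy in the gas phase, raises the barrier, counted from the minimum at the reactant end of the path, by 3.9 kcal/mol.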